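`CC(C)[C@@:8]1(C)[CH:3]=[CH:1][O:4]1`

Note to self, read the drawing before anything else: C8 carries a methyl group and an isopropyl group, its neighbour C3 carries one hydrogen, and C1 carries one hydrogen and is bonded to O4. The step as drawn: `CC(C)[C@@:8]1(C)[CH:3]=[CH:1][O:4]1>>CC(C)/[C:8](C)=[CH:3]/[CH:1]=[O:4]`.

The step drawn here, read from left to right, is a four-electron ring opening of a 2H-oxete.

The reactant is a four-membered ring of three carbons and one oxygen, with a double bond inside the ring. Going round it: O4 is bonded to C8 and to C1, C1 is double-bonded to C3, and C3 is bonded to C8. C8 is the one saturated ring atom. With O4, C3, the methyl group and the isopropyl group on it, C8 is also the one stereocentre, drawn as a single enantiomer. C1 and C3 are the two alkene carbons, each with its hydrogen and nothing else beyond the ring.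

Four bonds change in this step. O4-C8 breaks, which opens the ring. O4-C1 rises to a double bond. C3-C8 rises to a double bond. C1-C3 drops to a single bond. No bond forms between atoms that were not already joined.

The product is an open-chain unsaturated aldehyde. C1 is now the aldehyde carbon, bearing its hydrogen and the carbonyl oxygen O4. C8 is now an alkene carbon and no longer a stereocentre, and the new alkene is drawn with the methyl group on the same side as C1 and the isopropyl group across from it.

Counted from the reactant at its lowest located minimum: electronic energies, gas phase, geometries from B3LYP-D3(BJ)/def2-SVP throughout.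

At B3LYP-D3(BJ)/def2-SVP this step's barrier is 23.9 kcal/mol, at B3LYP-D3(BJ)/def2-TZVP 21.7 kcal/mol: a move by -2.2 kcal/mol.

Over 206 steps of the class, computed alike, that change has a median of -1.8 kcal/mol; its middle eight tenths run from -2.4 kcal/mol to -1.3 kcal/mol: this step lies inside that span.

In eight of ten or more of these steps the class's median, added to the barrier at B3LYP-D3(BJ)/def2-SVP, gave the barrier at B3LYP-D3(BJ)/def2-TZVP to within 0.6 kcal/mol: on a next step of the class computed alike allow for that much.

Tried on this step: 22.1 kcal/mol expected, 21.7 kcal/mol found at B3LYP-D3(BJ)/def2-TZVP: off by 0.4 kcal/mol, inside the allowance.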